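Which bonds have to be made and broken? Read them off the labels in this reaction: `C[C:6]#[N+:2][CH-:3]/[C:4](C)=[N:1]/c1cccc(C#N)c1>>C[c:6]1[n:2][cH:3][c:4](C)[n:1]1-c1cccc(C#N)c1`. The step drawn here, read from left to right, is a ring closure of a C-imidoyl nitrile ylide to an imidazole.

Start with the left side, and follow the open chain that runs C6, N2, C3, C4, N1. What does each of these atoms carry? C6 stands at one end of the chain, bears a methyl group and is triply bonded to N2. N2 carries the formal positive charge and has two neighbours, C6 and C3. C3 carries the formal negative charge and one hydrogen. C4 bears another methyl group and is doubly bonded to N1. N1, at the other end of the chain, bears a phenyl ring with a cyano group in the meta position, and this substituent stands as drawn on both sides.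

Now the changes. One bond forms: C6-N1, between the two ends of the chain. Does anything break? Nothing is lost outright: each bond of the chain is still there on the right, and three of them change their order. Write the product with localised double bonds and you can follow them. C6-N2 goes from triple to double. C4-N1 drops to a single bond. C3-C4 rises to a double bond.

What is new on the right? A ring of five atoms, an imidazole, with no formal charge left. In it, N1 is bonded to both C6 and C4 and still bears its substituted phenyl ring, C6 stands between N1 and N2 with its methyl group, and C3 has its one hydrogen.

Both barriers are electronic energies in the gas phase, counted from the reactant at its lowest located minimum, on geometries from B3LYP-D3(BJ)/def2-SVP. 1.7 kcal/mol at B3LYP-D3(BJ)/def2-SVP, 2.0 kcal/mol at B3LYP-D3(BJ)/def2-TZVP: this step's barrier moves by +0.3 kcal/mol between the two. For that change the class's median is +0.4 kcal/mol over 42 steps computed alike; eight of ten lie between -0.1 kcal/mol and +0.7 kcal/mol; this step lies inside that span. A small median move, +0.4 kcal/mol: what counts on a next step of this class computed alike is the allowance, 0.5 kcal/mol around the barrier at B3LYP-D3(BJ)/def2-SVP with the median added: it held in eight of ten or more of these steps. For this step too the sum came within the allowance: 2.1 kcal/mol, 0.1 kcal/mol from its barrier at B3LYP-D3(BJ)/def2-TZVP; without the median added the miss is 0.3 kcal/mol; this step is one of the 42 steps counted.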